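`CC(C)[C@]1(C)C[C@@H:7]2[CH:4]=[N:6][C@H:2]1[N:8]=[N:1]2`

C7-N1 breaks and N8-C2 breaks, and those are the two bonds this step has to lose. Nothing new has to be made between atoms that start out apart. The rest is a reshuffle along links already in place: C7-C4 rises to a double bond, C2-N6 rises to a double bond, N6-C4 drops to a single bond, and N1-N8 rises to a triple bond. Labelled, the whole reaction is `CC(C)[C@]1(C)C[C@@H:7]2[CH:4]=[N:6][C@H:2]1[N:8]=[N:1]2>>CC(C)[C@]1(C)C[CH:7]=[CH:4][N:6]=[CH:2]1.[N:1]#[N:8]`.

The starting material is `CC(C)[C@]1(C)C[C@@H:7]2[CH:4]=[N:6][C@H:2]1[N:8]=[N:1]2`. Read it as a bicyclic compound with C7 and C2 as its two bridgeheads, each carrying one hydrogen. Three two-atom bridges link those bridgeheads. One is the pair N1 and N8, joined by a double bond, with N1 on C7 and N8 on C2. Another is the pair C4 and N6, also joined by a double bond, with C4 on C7 and N6 on C2. The third is all carbon: a methylene group on C7 and a quaternary carbon on C2. Any two of the bridges, with the bridgeheads, make a six-membered ring.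

That quaternary carbon carries the only substituents in the molecule, a methyl group and an isopropyl group, and it stands directly on C2. C4 carries one hydrogen and no other group. N1, N8 and N6 carry no hydrogen.

One molecule goes in and two come out. N1 and N8 leave as `N#N`. What remains is `CC(C)[C@@]1(C)[CH:2]=[N:6][CH:4]=[CH:7]C1`, a single six-membered ring built from the other two bridges: going round, C2, N6, C4, C7, the methylene group and the quaternary carbon. The methyl and isopropyl groups stay on the quaternary carbon, which now stands between the methylene group and C2. Every hydrogen stays on the carbon that held it in the starting material.

For this reaction's class there is a card, counted over 40 reactions that we computed ourselves; as drawn, each is a retro-Diels-Alder loss of dinitrogen from the bicyclic adduct of an azine and an alkene, and each has a path that joins its two ends; all of them start from the adduct of a 1,2,4-triazine and a 1,1-disubstituted alkene. Energies are electronic energies at ωB97M-V/def2-TZVP//B3LYP-D3(BJ)/def2-SVP in the gas phase; a barrier counts from the minimum at the reactant end of the path. On the card the middle eight tenths of the barriers run from 9.3 kcal/mol to 11.2 kcal/mol, around a median of 10.2 kcal/mol. How far such an estimate carries, the members show: left out in turn and given the median of the others, they are missed by 0.7 kcal/mol on the mean; for 100% of them the estimate lies within two kcal/mol. The card's estimate for this reaction, made without it, comes to 10.2 kcal/mol. Calculated, the barrier is 11.2 kcal/mol. This barrier lies at the upper edge of the span in which eight of ten of the card's barriers lie. The estimate is 1.0 kcal/mol too low; this miss is about as large as the card's mean error, 0.7 kcal/mol. At the saddle point, C7-N1 measures 1.80 Å to 1.87 Å in eight of ten of the card's reactions, 1.82 Å by the card's estimate and 1.88 Å in the calculation; N8-C2 measures 1.77 Å to 1.84 Å in eight of ten of the card's reactions, 1.82 Å by the card's estimate and 1.78 Å in the calculation. By how far its bonds have changed, this is an early transition state.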